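The step `C/[CH:8]=[CH:7]/[NH:1][CH:2]=O>>[H]/[N:1]=[CH:7]\[CH:8](C)[CH:2]=O` asks for one bond to be made, C2-C8, and one to be broken, N1-C2. By its class are meant the steps of two public data sets, computed anew, that share its pattern of bonds formed, broken and changed in order between the same elements.

The reactant is a formamide whose nitrogen carries a propenyl chain. Reading along the labels, C2 is the formyl carbon: it bears one hydrogen, a double bond to oxygen and its single bond to N1. N1 bears one hydrogen and links C2 to C7. C7 bears one hydrogen and is joined by the drawn double bond to C8, and C8 bears one hydrogen and the methyl group. Across that double bond the methyl group and N1 are drawn trans. The molecule has no ring and no formal charge. Beyond the labelled atoms it holds the formyl oxygen, the methyl group and the hydrogens named here.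

Two further bonds change in order. N1-C7, drawn single in the reactant, rises to a double bond. C7-C8 drops to a single bond. At the saddle point the reacting atoms N1, C2, C8 and C7 form a ring of four atoms. Every hydrogen stays on the atom that bears it in the reactant.

The product is an open chain in which the formyl group stands on C8. That carbon now bears a hydrogen, the methyl group, C2 and C7, four different groups, and it is drawn with no configuration. The new double bond between N1 and C7 makes an imine, with the hydrogen on N1 drawn cis to C8.

Both barriers are electronic energies in the gas phase, counted from the minimum at the reactant end of the path, on geometries from B3LYP-D3(BJ)/def2-SVP. The barrier of this step: 71.8 kcal/mol at M06-2X/def2-TZVP; 72.2 kcal/mol at ωB97M-V/def2-TZVP; the move, +0.4 kcal/mol. In its class, 196 steps computed alike, the same change comes to -1.6 kcal/mol in the median and to between -2.2 kcal/mol and 0.0 kcal/mol in eight of ten: this step lies over the upper end of that span. For a next step of this class computed alike: add the class's median to the barrier at M06-2X/def2-TZVP and allow for 1.6 kcal/mol: in eight of ten or more of these steps the sum lay that near the barrier at ωB97M-V/def2-TZVP. For this step the sum did not come within the allowance: 70.2 kcal/mol, 2.0 kcal/mol from its barrier at ωB97M-V/def2-TZVP; with nothing added the two barriers lie 0.4 kcal/mol apart; this step is itself among the 196 steps counted.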